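On seeing the two structures, the forecaster thought of an ene-type addition. It pictured the nitrogen-nitrogen double bond of one molecule as the enophile and pictured the imine as the ene part. Six atoms would then close up into one cyclic array, with the hydrogen expected to be in flight while the two nitrogens approach each other.

The drawn structures set the task. Partner A is `[H]/[N:9]=[CH:2]\[CH3:8]`, which bears C2, H8, C8 and N9, and partner B is `[H]/[N:6]=[N:1]\N`, which bears N1 and N6. The whole change is `[H]/[N:6]=[N:1]\N.[H]/[N:9]=[CH:2]\[CH3:8]>>N[N:1]([NH2:6])[NH:9][CH:2]=[CH2:8]`. The N1-N9 bond forms, the N6-H8 bond forms and the C8-H8 bond breaks. In the drawing N9-C2 drops to a single bond, C2-C8 rises to a double bond, and N1-N6 drops to a single bond. The product is `C=CNN(N)N`, an enamine hanging on a nitrogen that carries two further amino groups.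

On the barrier, the forecaster reasoned that the amino group on N1 feeds electron density into the double bond and should make it a reluctant electrophile. It thought that the lone pair on N9 would be only a weak donor. The hydrogen next to the carbon-nitrogen double bond was expected to be somewhat easier to remove than an ordinary alkyl hydrogen. Moving a hydrogen from carbon to nitrogen while making a nitrogen-nitrogen single bond should still be demanding, so the forecaster guessed a barrier above that of ene reactions with activated enophiles.

On the geometry, the forecaster assumed that the hydrogen would be near midway in its transfer, so the breaking bond to carbon should be only partly stretched. The new bond between the nitrogens was expected to be still long at the saddle point. With making and breaking both partly done, the forecaster judged that the transition state would be central.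

Now to the computed saddle point, where the reacting atoms form a ring of six. It has a single imaginary frequency of 237i cm-1. The optimised structure shows C8-H8 measuring 1.85 Å at the transition state, against C8-H8 measuring 1.10 Å at the reactant end of the path. For this breaking bond, the blind forecast of 1.30 Å for C8-H8 at the transition state is 0.55 Å shorter than the calculated value. The hydrogen's new partner comes next, with N6-H8 measuring 1.09 Å. Between the two nitrogens the calculation finds N1-N9 measuring 2.34 Å, to be set beside N1-N9 measuring 1.41 Å at the product end of the path. The blind forecast of 1.85 Å for N1-N9 at the transition state is 0.49 Å shorter than the calculated value.

A word on the energies: unless something else is named, an energy here is an electronic energy at ωB97M-V/def2-TZVP on geometries from B3LYP-D3(BJ)/def2-SVP in the gas phase, and a barrier is counted from the complex of the two partners. The climb comes out as a barrier of 52.7 kcal/mol in electronic energy above the complex of the two partners at ωB97M-V/def2-TZVP//B3LYP-D3(BJ)/def2-SVP in the gas phase. Set against that number, the blind forecast of 30.0 kcal/mol for the barrier in electronic energy above the complex of the two partners at ωB97M-V/def2-TZVP//B3LYP-D3(BJ)/def2-SVP in the gas phase lies 22.7 kcal/mol under the calculated value.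

What remains is how far each bond has come, and here by bond order is meant the Wiberg bond order in the IAO basis, by charge the IAO charge, at B3LYP-D3(BJ)/def2-SVP. C8-H8 has made 84% of its change in bond order at the transition state, and N6-H8 has made 79% of its change in bond order. N1-N9 has made 25% of its change in bond order. The three forming and breaking bonds have made 63% of their change in bond order on average. As to the look of the saddle point, the blind forecast that the transition state would be central does not hold: this is a late transition state.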